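`C1OC[CH2:3][O:6]1`

What has to happen at C3 in `C1OC[CH2:3][O:6]1>>C1OC[C-:3]=[O+:6]1.[H][H]`, and what margin belongs on the barrier of a further step of this kind? H3a-H3b has to be made, and C3-H3a and C3-H3b have to be broken. A hydrogen-hydrogen bond forms, two carbon-hydrogen bonds break and a carbon-oxygen single bond becomes a double bond: this step and the other members of its class, steps that start from one molecule, taken from two public data sets and computed anew, share this pattern of bonds. Of a structure only the changing bonds, and which of them have an atom in common, decide on membership; 8 non-hydrogen atoms is the largest member's size.

The reactant, `[CH2:3]1COC[O:6]1`, is dioxolane, a saturated ring of five atoms: three carbons and two oxygens. Each of the three carbons bears two hydrogens, and every ring atom is uncharged as drawn. One carbon stands between the two oxygens, and the remaining two carbons are neighbouring methylene groups. C3 is one of these methylene carbons: it bears H3a and H3b and is bonded to O6 and to the second methylene carbon. O6 links C3 to the carbon between the oxygens.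

At the saddle point C3, H3a and H3b form a three-membered ring, and O6 lies outside it.

The second product, dihydrogen, `[H][H]`, consists of H3a and H3b alone, and both its atoms come from C3. In the main product, `[C-:3]1=[O+:6]COC1`, C3-O6 rises to a double bond. C3 now bears no hydrogen and has two neighbours, O6 and the methylene carbon. It carries a formal negative charge and O6 a formal positive charge, and the molecule as drawn is neutral overall.

Both barriers count from the minimum at the reactant end of the path, at B3LYP-D3(BJ)/def2-SVP, with geometries and harmonic frequencies of that level, as an ideal gas at 298.15 K and 1 atm; in this class one molecule passes through the saddle point. Zero-point energy, thermal enthalpy and entropy all change on the way up; the first two changes, and minus the temperature times the third, make the electronic barrier a free energy of activation. This step has an electronic barrier of 83.9 kcal/mol; in free energy it stands at 78.0 kcal/mol: a correction of -5.9 kcal/mol. 64 steps counted for the class: a median correction of -6.5 kcal/mol, four in five between -7.2 kcal/mol and -6.1 kcal/mol; this step's correction lies over that range. An estimate for a further step of the class: its electronic barrier with 6.5 kcal/mol taken off, give or take 0.7 kcal/mol; at least four counted steps in five bear that out. For this step the median correction gives 77.4 kcal/mol, the computed barrier 78.0 kcal/mol: a gap of 0.6 kcal/mol, inside the margin; the margin is the longer of that range's two sides from the median, so a step beyond the end nearer the median can still lie inside it.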